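`CO[Si:1]OC.COc1ccccc1[SiH3:4]`

Two methoxy groups sit on Si1 in `CO[Si:1]OC`, and these are its only substituents. In `COc1ccccc1[SiH3:4]`, Si4 bears three hydrogens, H4 among them, and a benzene ring. A methoxy group stands on the ring carbon next to the one that carries Si4.

What happens when the two molecules meet? The step as drawn is `CO[Si:1]OC.COc1ccccc1[SiH3:4]>>COc1ccccc1[SiH2:4][SiH:1](OC)OC`. Si1-Si4 forms, Si1-H4 forms, and Si4-H4 breaks. Si1 ends up carrying both methoxy groups, the former H4 and Si4, while Si4 keeps its ring and two hydrogens. The step drawn here, read from left to right, is an insertion of a silylene into the Si-H bond of a hydrosilane.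

How high is the barrier of this step, and what reaction energy comes with it? The saddle point and the minima on both sides were optimised at B3LYP-D3(BJ)/def2-SVP, and each further level below is a single point on those geometries. Here the level is B3LYP-D3(BJ)/def2-SVP in the gas phase, energies are told in electronic energy and a barrier is measured from the separated molecules, save where something else is named. The calculation finds a barrier of 24.4 kcal/mol at B3LYP-D3(BJ)/def2-SVP in the gas phase, in electronic energy, above the separated molecules. Between the two sides of the step stands a -29.6 kcal/mol reaction energy at B3LYP-D3(BJ)/def2-SVP in the gas phase, in electronic energy, between the separate, relaxed molecules of the two sides.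

What do these numbers become at B3LYP-D3(BJ)/def2-TZVP, where the basis set alone differs from that of the optimisation? On those geometries the calculation yields a barrier of 23.8 kcal/mol at B3LYP-D3(BJ)/def2-TZVP//B3LYP-D3(BJ)/def2-SVP in the gas phase, in electronic energy, above the separated molecules. For the step as a whole there is a -28.9 kcal/mol reaction energy at B3LYP-D3(BJ)/def2-TZVP//B3LYP-D3(BJ)/def2-SVP in the gas phase, in electronic energy, between the separate, relaxed molecules of the two sides. Set against B3LYP-D3(BJ)/def2-SVP, B3LYP-D3(BJ)/def2-TZVP//B3LYP-D3(BJ)/def2-SVP moves the barrier, counted from the separated molecules, by 0.6 kcal/mol: the two values count as about the same; both barriers are in electronic energy in the gas phase.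

And what of ωB97X-D/def2-SVP, which has the basis set of the optimisation and another functional? Here the step has a barrier of 24.2 kcal/mol at ωB97X-D/def2-SVP//B3LYP-D3(BJ)/def2-SVP in the gas phase, in electronic energy, above the separated molecules. Its two sides are separated by a -31.6 kcal/mol reaction energy at ωB97X-D/def2-SVP//B3LYP-D3(BJ)/def2-SVP in the gas phase, in electronic energy, between the separate, relaxed molecules of the two sides. Set against B3LYP-D3(BJ)/def2-SVP, ωB97X-D/def2-SVP//B3LYP-D3(BJ)/def2-SVP moves the barrier, counted from the separated molecules, by 0.2 kcal/mol: the two values count as about the same; both barriers are in electronic energy in the gas phase.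

Two levels remain, which share a functional and differ in basis set. What does M06-2X/6-31G(d) give on these geometries? On those geometries the step has a barrier of 25.4 kcal/mol at M06-2X/6-31G(d)//B3LYP-D3(BJ)/def2-SVP in the gas phase, in electronic energy, above the separated molecules. With it goes a -30.1 kcal/mol reaction energy at M06-2X/6-31G(d)//B3LYP-D3(BJ)/def2-SVP in the gas phase, in electronic energy, between the separate, relaxed molecules of the two sides. Set against B3LYP-D3(BJ)/def2-SVP, M06-2X/6-31G(d)//B3LYP-D3(BJ)/def2-SVP moves the barrier, counted from the separated molecules, by 1.0 kcal/mol: the two values count as about the same; both barriers are in electronic energy in the gas phase.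

What, then, does M06-2X/6-311+G(d,p) give? On the same geometries the calculation arrives at a barrier of 26.2 kcal/mol at M06-2X/6-311+G(d,p)//B3LYP-D3(BJ)/def2-SVP in the gas phase, in electronic energy, above the separated molecules. Beside that stands a -28.8 kcal/mol reaction energy at M06-2X/6-311+G(d,p)//B3LYP-D3(BJ)/def2-SVP in the gas phase, in electronic energy, between the separate, relaxed molecules of the two sides. Set against B3LYP-D3(BJ)/def2-SVP, M06-2X/6-311+G(d,p)//B3LYP-D3(BJ)/def2-SVP raises the barrier, counted from the separated molecules, by 1.8 kcal/mol; both barriers are in electronic energy in the gas phase.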